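Which way round does the azide add to the tert-butoxy alkene, and what separates the two ways at their transition states?

Let us begin with what the drawings tell us. The azide is `N#CC[N:2]=[N+:3]=[N-:4]`: its three nitrogens form a chain, N2 carries the cyanomethyl group, N3 sits in the middle with the formal positive charge, and N4 is the terminal atom with the formal negative charge. The alkene is `CC(C)(C)O/[CH:7]=[CH:6]\C`: C7 carries the tert-butoxy group through its oxygen, C6 carries the methyl group, and each of the two also has one hydrogen. A double bond joins C6 and C7.

Each end of the azide chain has to reach one carbon of the alkene, so a ring of five atoms closes: N2, N3, N4, C6 and C7. Two ends and two carbons can pair in two ways, and that is our fork.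

One way is `N#CC[N:2]=[N+:3]=[N-:4].CC(C)(C)O/[CH:7]=[CH:6]\C>>CC(C)(C)O[C@H:7]1[N:4]=[N:3][N:2](CC#N)[C@H:6]1C`. Here N2-C6 forms and N4-C7 forms, which puts the tert-butoxy-bearing carbon on the terminal nitrogen. The other way is `N#CC[N:2]=[N+:3]=[N-:4].CC(C)(C)O/[CH:7]=[CH:6]\C>>CC(C)(C)O[C@H:7]1[N:2](CC#N)[N:3]=[N:4][C@H:6]1C`. Here N2-C7 forms and N4-C6 forms, which puts the tert-butoxy-bearing carbon on the substituted nitrogen, the one with the cyanomethyl group. On both ways C6-C7 drops to a single bond, and so does N2-N3.

Before any energy, consider what one would expect from the structures alone. The forecaster reasoned that the oxygen of the tert-butoxy group would push electron density onto C6. It reasoned that C7 could carry positive charge next to that oxygen. The forecaster thought that the cyano group would make the azide an electron-poor partner that would accept density at N4. It expected that C6 would begin bonding to N4 and that N2 would close onto C7. The forecaster argued that the opposite pairing would place positive character on the methyl-bearing carbon. The forecaster expected that the path with the tert-butoxy-bearing carbon at the substituted nitrogen would have the lower barrier, and it guessed a size for the gap.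

What follows is electronic energy at ωB97M-V/def2-TZVP on geometries from B3LYP-D3(BJ)/def2-SVP in the gas phase, with each barrier counted from the separated molecules, wherever nothing else is named. On the ordering of the two paths, the blind forecast that the tert-butoxy-bearing carbon at substituted nitrogen path would have the lower barrier holds: the barrier in electronic energy above the separated molecules at ωB97M-V/def2-TZVP//B3LYP-D3(BJ)/def2-SVP in the gas phase on the tert-butoxy-bearing carbon at terminal nitrogen path, 20.2 kcal/mol, is higher than that on the tert-butoxy-bearing carbon at substituted nitrogen path, 16.0 kcal/mol. The blind forecast of 4.0 kcal/mol for the gap by which the tert-butoxy-bearing carbon at substituted nitrogen path would lie below the other, both barriers taken in electronic energy above the separated molecules at ωB97M-V/def2-TZVP//B3LYP-D3(BJ)/def2-SVP in the gas phase, came out 0.2 kcal/mol too small, which counts as a hit.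

Of the two paths, the calculation says that the tert-butoxy-bearing carbon at substituted nitrogen path is favoured over the tert-butoxy-bearing carbon at terminal nitrogen path, of the paths computed, and the barrier in electronic energy above the separated molecules at ωB97M-V/def2-TZVP//B3LYP-D3(BJ)/def2-SVP in the gas phase of the tert-butoxy-bearing carbon at substituted nitrogen path lies 4.2 kcal/mol below that of the tert-butoxy-bearing carbon at terminal nitrogen path.

Now let us look at the transition states, where the reacting atoms form a ring of five atoms on each path. The question here is how far each forming bond has come, and bond orders are Wiberg bond orders in the IAO basis, at B3LYP-D3(BJ)/def2-SVP. The optimised structure tells us that N2-C6 has covered 32% of the way to its product bond order at the transition state of the tert-butoxy-bearing carbon at terminal nitrogen path, and N4-C7 has covered 35% of the way to its product bond order. On average the two forming bonds stand at 34% of their change in bond order, with a synchronicity of 0.96 at the transition state of the tert-butoxy-bearing carbon at terminal nitrogen path.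

Turning to the other path, N2-C7 has covered 21% of the way to its product bond order at the transition state of the tert-butoxy-bearing carbon at substituted nitrogen path, and N4-C6 has covered 44% of the way to its product bond order. Here N4-C6 is further along than N2-C7 at the transition state of the tert-butoxy-bearing carbon at substituted nitrogen path. On average the two forming bonds stand at 32% of their change in bond order at the transition state of the tert-butoxy-bearing carbon at substituted nitrogen path, with a synchronicity of 0.65 at the transition state of the tert-butoxy-bearing carbon at substituted nitrogen path.

Now set the two saddle points side by side. Taking the overall progress of the bonds, the mean share of their change in bond order that the two forming bonds have made at the transition state of the tert-butoxy-bearing carbon at terminal nitrogen path, 34%, and that at the transition state of the tert-butoxy-bearing carbon at substituted nitrogen path, 32%, are about the same. For the balance between the two forming bonds, the synchronicity at the transition state of the tert-butoxy-bearing carbon at substituted nitrogen path, 0.65, is smaller than that at the transition state of the tert-butoxy-bearing carbon at terminal nitrogen path, 0.96. As to where the saddle points stand along the path, the transition state is early in both paths.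

That leaves the two products, and here the reaction energy in electronic energy between the separate, relaxed molecules of the two sides at ωB97M-V/def2-TZVP//B3LYP-D3(BJ)/def2-SVP in the gas phase on the tert-butoxy-bearing carbon at substituted nitrogen path, -37.3 kcal/mol, is lower than that on the tert-butoxy-bearing carbon at terminal nitrogen path, -34.4 kcal/mol. One further pair of barriers completes the answer: the barrier in electronic energy above the separated molecules at B3LYP-D3(BJ)/def2-SVP in the gas phase on the tert-butoxy-bearing carbon at substituted nitrogen path, 8.5 kcal/mol, is lower than that on the tert-butoxy-bearing carbon at terminal nitrogen path, 13.1 kcal/mol.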